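`[CH:3]#[N+:4][NH-:5].CO[C@H](C)[CH:8]=[O:9]`

The bonds C3-O9 and N5-C8 have to be made in the step `[CH:3]#[N+:4][NH-:5].CO[C@H](C)[CH:8]=[O:9]>>CO[C@H](C)[C@@H:8]1[NH:5][N:4]=[CH:3][O:9]1`: how high is its barrier at two levels of theory, where does that barrier stand among the steps of its class, and what allowance does a next step of the class need? As drawn, from left to right, this step is a 1,3-dipolar cycloaddition of a nitrile imine to a carbonyl group. C3-O9 and N5-C8 are the two bonds that form, and none breaks; C3-N4 drops from the triple bond as drawn to a double bond, and O9-C8 drops to a single bond. The nitrile imine `[CH:3]#[N+:4][NH-:5]` is an open chain of three heavy atoms. C3 carries one hydrogen and is triple-bonded to N4, N4 carries a formal positive charge and is singly bonded to N5, and N5 carries one hydrogen and a formal negative charge. Each end of this chain has that hydrogen as its only substituent. The carbonyl partner `CO[C@H](C)[CH:8]=[O:9]` is an aldehyde. C8 carries one hydrogen and is double-bonded to O9, and its remaining bond goes to a stereogenic carbon that holds a methoxy group, a methyl group and a hydrogen. That stereogenic carbon is not a reacting atom, and its configuration stands as drawn on both sides. C3, the carbon end of the chain, joins the carbonyl oxygen O9, and N5, the nitrogen end, joins the carbonyl carbon C8. The product `CO[C@H](C)[C@@H:8]1[NH:5][N:4]=[CH:3][O:9]1` holds a new five-membered ring with no formal charges, in which N5 keeps its hydrogen and C8 is drawn as a new stereogenic centre. Barriers from the separated molecules, in electronic energy, in the gas phase, on geometries optimised at B3LYP-D3(BJ)/def2-SVP. From M06-2X/def2-TZVP to ωB97M-V/def2-TZVP this step's barrier goes from 6.9 kcal/mol to 5.4 kcal/mol: by -1.5 kcal/mol. Of its class 39 steps are computed alike: for them that move has a median of -2.0 kcal/mol, and eight of ten lie between -3.3 kcal/mol and -1.5 kcal/mol: this step lies at the upper edge of that span. The barrier at M06-2X/def2-TZVP with the class's median added came within 1.3 kcal/mol of the barrier at ωB97M-V/def2-TZVP in eight of ten or more of these steps: allow for as much on a next step of the class. For this step the sum is 4.9 kcal/mol and the barrier at ωB97M-V/def2-TZVP 5.4 kcal/mol: 0.5 kcal/mol apart, within the allowance; with nothing added the two barriers lie 1.5 kcal/mol apart; this step is itself among the 39 steps counted.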